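Look at the reacting atoms before anything else. The reaction is `[CH:9]#[N+:3][CH2-:6].Fc1ccc([C:7]#[CH:8])cc1>>Fc1ccc([C:7]2=[CH:8][CH:9]=[N:3][CH2:6]2)cc1`. C7 carries the fluorophenyl group, and its neighbour C8 carries a single hydrogen. On the other partner, C9 bears one hydrogen and is joined to N3 by a triple bond, while N3 carries a formal plus charge. C6 is a methylene end with a formal minus charge. Which bonds must form? Two do, C9-C8 and C6-C7, and the product ring holds five atoms: C7, C8, C9, N3 and C6.

The step drawn here, read from left to right, is a 1,3-dipolar cycloaddition of a nitrile ylide to an alkyne.

What would you expect from these structures? The forecaster reasoned that C6 should hold a high-lying filled orbital and that the dipole should bend easily. It judged that the fluorophenyl group would activate the alkyne weakly. It thought that C8 should carry the larger acceptor coefficient, so that joining C6 to C7 would probably be the less favourable pairing, but here it probably mistook C6 for the nucleophilic end, which in a nitrile ylide is usually the nitrile carbon, C9. The forecaster concluded that the barrier should sit above the very low values it pictured for this dipole. For the overall change, the forecaster expected a negative reaction energy. It reasoned that two strong sigma bonds would replace two pi bonds and that the dipole would lose its charge separation.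

So how high is the climb? The setting, unless another is named: electronic energy, ωB97M-V/def2-TZVP//B3LYP-D3(BJ)/def2-SVP, the gas phase, with a barrier measured from the separated molecules. For the saddle point, the calculation arrives at a 9.2 kcal/mol barrier at ωB97M-V/def2-TZVP//B3LYP-D3(BJ)/def2-SVP in the gas phase, in electronic energy, above the separated molecules. The blind forecast of 8.0 kcal/mol for the barrier in electronic energy above the separated molecules at ωB97M-V/def2-TZVP//B3LYP-D3(BJ)/def2-SVP in the gas phase proved 1.2 kcal/mol too low, which counts as a hit.

Now you can walk through the other kinds of energy for that same saddle point. Zero-point energy comes next, with a 10.1 kcal/mol barrier at ωB97M-V/def2-TZVP//B3LYP-D3(BJ)/def2-SVP in the gas phase, in electronic energy with zero-point energy, above the separated molecules. At B3LYP-D3(BJ)/def2-SVP in the gas phase, electronic energy with zero-point energy in place of electronic energy moves the barrier, counted from the separated molecules, by 0.9 kcal/mol: the two values count as about the same. What about enthalpy? Here you read a 9.8 kcal/mol barrier at ωB97M-V/def2-TZVP//B3LYP-D3(BJ)/def2-SVP in the gas phase, in enthalpy, above the separated molecules. At B3LYP-D3(BJ)/def2-SVP in the gas phase, enthalpy in place of electronic energy moves the barrier, counted from the separated molecules, by 0.6 kcal/mol: the two values count as about the same.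

Then comes the free energy of activation, which is the difference in free energy between the saddle point and the starting molecules at a chosen temperature and standard state. The step now shows a 20.5 kcal/mol barrier at ωB97M-V/def2-TZVP//B3LYP-D3(BJ)/def2-SVP in the gas phase, in free energy (harmonic, 1 atm), above the separated molecules. At B3LYP-D3(BJ)/def2-SVP in the gas phase, free energy (harmonic, 1 atm) in place of electronic energy raises the barrier, counted from the separated molecules, by 11.3 kcal/mol. And the low modes? Treated after Grimme, they give a 21.5 kcal/mol barrier at ωB97M-V/def2-TZVP//B3LYP-D3(BJ)/def2-SVP in the gas phase, in free energy (low modes after Grimme, 1 atm), above the separated molecules. One choice remains, the standard state. The harmonic treatment then gives an 18.6 kcal/mol barrier at ωB97M-V/def2-TZVP//B3LYP-D3(BJ)/def2-SVP in the gas phase, in free energy (harmonic, 1 M), above the separated molecules. The Grimme treatment gives a 19.6 kcal/mol barrier at ωB97M-V/def2-TZVP//B3LYP-D3(BJ)/def2-SVP in the gas phase, in free energy (low modes after Grimme, 1 M), above the separated molecules.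

Where does the step lead? The step shows a reaction energy of -92.1 kcal/mol at ωB97M-V/def2-TZVP//B3LYP-D3(BJ)/def2-SVP in the gas phase, in electronic energy, between the minima at the two ends of the path. It also shows a reaction energy of -89.1 kcal/mol at B3LYP-D3(BJ)/def2-SVP in the gas phase, in electronic energy, between the minima at the two ends of the path. It has a reaction energy of -95.7 kcal/mol at ωB97M-V/def2-TZVP//B3LYP-D3(BJ)/def2-SVP in the gas phase, in electronic energy, between the separate, relaxed molecules of the two sides. The blind forecast of -80.0 kcal/mol for the reaction energy in electronic energy between the separate, relaxed molecules of the two sides at ωB97M-V/def2-TZVP//B3LYP-D3(BJ)/def2-SVP in the gas phase proved 15.7 kcal/mol too high.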